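In `COC[N:2]=[N+:8]=[N-:4].C[C:7]#[C:9]Br>>COC[n:2]1[n:8][n:4][c:7](C)[c:9]1Br` two bonds have to be made, N2-C9 and N4-C7, and three others, N2-N8, N8-N4 and C9-C7, are altered but kept. The step drawn here, read from left to right, is a 1,3-dipolar cycloaddition of an azide to an alkyne.

The azide is a chain of three nitrogen atoms attached to a methoxymethyl group. N2 is the nitrogen bonded to that group, through its methylene carbon, and the oxygen beyond the methylene carries a methyl group. N8 stands in the middle of the chain, is joined to N2 and to N4 by bonds drawn double, and carries the formal positive charge. N4 stands at the open end of the chain, carries the formal negative charge and bears no substituent. The alkyne is a small molecule of four heavy atoms, with a triple bond between C7 and C9. C7 carries a methyl group and C9 carries bromine, and neither of these two carbons bears hydrogen. The pairing as drawn puts N2, the nitrogen with the methoxymethyl group, on the carbon with bromine, and N4, the unsubstituted end of the azide, on the carbon with the methyl group. At the saddle point the reacting atoms N2, N8, N4, C7 and C9 form a ring of five atoms. The product is a triazole, a ring of five atoms with three nitrogens and two carbons, closed by the new bonds N2-C9 and N4-C7; it bears the methoxymethyl group on N2, bromine on C9 and the methyl group on C7, and as drawn it carries no formal charges.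

Both barriers are electronic energies in the gas phase, counted from the separated molecules, on geometries from B3LYP-D3(BJ)/def2-SVP. From M06-2X/def2-TZVP to ωB97M-V/def2-TZVP this step's barrier goes from 22.5 kcal/mol to 19.9 kcal/mol: by -2.6 kcal/mol. For that change the class's median is -2.7 kcal/mol over 131 steps computed alike; eight of ten lie between -3.2 kcal/mol and -2.3 kcal/mol; this step lies inside that span. What to allow for on a next step of this class computed alike: 0.5 kcal/mol around the barrier at M06-2X/def2-TZVP with the class's median added, as in eight of ten or more of these steps. On this step itself 22.5 kcal/mol with the median added gives 19.8 kcal/mol, 0.1 kcal/mol from the 19.9 kcal/mol at ωB97M-V/def2-TZVP: within that allowance; without the median added the miss is 2.6 kcal/mol; this step is itself among the 131 steps counted.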